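How high is the barrier of `CO[Si](OC)(OC)/[CH:5]=[CH:8]\[O:1][CH2:2][CH:6]=[CH2:7]>>CO[Si](OC)(OC)[C@H:5]([CH2:7][CH:6]=[CH2:2])[CH:8]=[O:1]`, and what does its transition state look like?

On seeing the two structures, the forecaster thought of one concerted shift through a ring of six atoms: O1, C2, C6, C7, C5 and C8. Let us take the drawing slowly and see which atoms those are. The trimethoxysilyl group stands on C5, and C5 is double-bonded to C8. C8 carries O1, and O1 is joined to C2 of the allyl part, whose far end is C7. Across the arrow, C5-C7 forms and O1-C2 breaks. C8-O1 rises to a double bond and C2-C6 rises to a double bond. C5-C8 drops to a single bond and C6-C7 drops to a single bond.

The step drawn here, read from left to right, is a Claisen-type [3,3]-sigmatropic rearrangement of an allyl vinyl or allyl aryl ether, sulfide or amine.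

Now the rest of the forecaster's reasoning. The forecaster reasoned that the oxygen would begin to take on carbonyl character at the transition state. It reasoned that a partial negative charge would gather on C5, the carbon next to silicon. In the forecaster's view a silyl group should stabilize negative charge on that carbon. The forecaster expected a barrier somewhat below that of the unsubstituted parent. The forecaster argued that cleavage of the polar carbon-oxygen bond would lead. It guessed a length for each of the two changing bonds at the saddle point. Both distances should lie near the midpoint between their reactant and product values, and the forecaster concluded that the transition state would be central.

Now we can turn to the calculation. The saddle point it locates has a single imaginary frequency of 394i cm-1. In that mode O1-C2 makes up 56% of the stretching of the two forming and breaking bonds in the imaginary mode, and C5-C7 makes up 44% of the stretching of the two forming and breaking bonds in the imaginary mode.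

Take the breaking bond next. It starts out as O1-C2 measuring 1.43 Å at the reactant end of the path. Next comes O1-C2 measuring 1.96 Å at the transition state. The forecast of 1.95 Å for O1-C2 was 0.01 Å too short, which counts as a hit.

The new bond is the other distance to look at, and the path carries it through C5-C7 measuring 2.42 Å to C5-C7 measuring 1.55 Å at the product end of the path. For this distance, the blind forecast of 2.25 Å for C5-C7 at the transition state was 0.17 Å too short.

Let us turn from lengths to electrons; by bond order is meant the Wiberg bond order in the IAO basis, by charge the IAO charge, at B3LYP-D3(BJ)/def2-SVP. The calculation shows C5-C7 with a bond order of 0.28 at the transition state and O1-C2 with a bond order of 0.41. The vinyl part of the ring has C8-O1 with a bond order of 1.40 beside C5-C8 with a bond order of 1.50. The allyl part of the ring has C2-C6 with a bond order of 1.39 beside C6-C7 with a bond order of 1.55.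

The atoms of the breaking bond start with O1 with a charge of -0.34 e at the reactant end of the path and C2 with a charge of -0.04 e. Next stand O1 with a charge of -0.43 e at the transition state and C2 with a charge of -0.12 e.

To place the saddle point along the path, look at the progress of each bond: C5-C7 has made 28% of its change in bond order, and O1-C2 has made 56% of its change in bond order. On average the two forming and breaking bonds stand at 42% of their change in bond order. As for where that puts the transition state, the blind forecast that the transition state would be central holds: this is a central transition state.

That leaves the height you asked about; unless something else is named, barriers are counted from the reactant at its lowest located minimum and given in free energy (low modes after Grimme, 1 atm), in the gas phase, at ωB97M-V/def2-TZVP//B3LYP-D3(BJ)/def2-SVP. Overall the step comes with a reaction energy of -15.6 kcal/mol between the reactant and the product, each at its lowest located minimum, in free energy (low modes after Grimme, 1 atm) at ωB97M-V/def2-TZVP//B3LYP-D3(BJ)/def2-SVP in the gas phase. The saddle point stands at a barrier of 31.9 kcal/mol above the reactant at its lowest located minimum, in free energy (low modes after Grimme, 1 atm) at ωB97M-V/def2-TZVP//B3LYP-D3(BJ)/def2-SVP in the gas phase. The blind forecast of 27.0 kcal/mol for the barrier in free energy (low modes after Grimme, 1 atm) above the reactant at its lowest located minimum at ωB97M-V/def2-TZVP//B3LYP-D3(BJ)/def2-SVP in the gas phase was 4.9 kcal/mol too low.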